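Which groups sit on the reacting atoms in `[CH2:1]=[NH+:2][CH2-:4].CC(C)C[CH:5]=[CH2:3]>>CC(C)C[C@H:5]1[CH2:4][NH:2][CH2:1][CH2:3]1`?

As drawn, from left to right, this step is a 1,3-dipolar cycloaddition of an azomethine ylide to an alkene.

The ylide `[CH2:1]=[NH+:2][CH2-:4]` has a methylene end at C1 and a second one at C4, with one hydrogen on N2 between them. N2 carries the positive formal charge and C4 the negative one. The alkene `CC(C)C[CH:5]=[CH2:3]` ends in a methylene group at C3, while C5 bears one hydrogen and the isobutyl group.

What stands on the product side? The single molecule `CC(C)C[C@H:5]1[CH2:4][NH:2][CH2:1][CH2:3]1` is a saturated ring of five atoms with one nitrogen, and it carries no formal charge. C5 is its one ring carbon with a substituent, the isobutyl group, and its configuration is drawn as defined.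

Which bonds differ between the two sides? C1-C3 and C4-C5 are the new bonds. C1-N2 drops to a single bond, and C3-C5 drops to a single bond.

Only the level of the energy changes: the geometries are those of B3LYP-D3(BJ)/def2-SVP; the energies are electronic, in the gas phase; each reaction energy is taken between the separate, relaxed molecules of the two sides.

This step's reaction energy is -59.1 kcal/mol at B3LYP/def2-SVP and -65.3 kcal/mol at B3LYP-D3(BJ)/def2-SVP; that is a shift of -6.2 kcal/mol.

Over 449 counted steps of this class, the median shift is -8.0 kcal/mol, with eight of ten between -9.3 kcal/mol and -6.5 kcal/mol; among those counted, this step lies over that span.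

For a further step in this class, take 8.0 kcal/mol off the value at B3LYP/def2-SVP, and the result estimates its reaction energy at B3LYP-D3(BJ)/def2-SVP, allowing 1.5 kcal/mol, that span's farthest reach from its median; the margin is on the shift between the two levels alone, not on how accurate either level is.

This step by the rule: -59.1 kcal/mol less 8.0 kcal/mol comes to -67.1 kcal/mol; at B3LYP-D3(BJ)/def2-SVP the calculation gives -65.3 kcal/mol, a gap of 1.8 kcal/mol, outside the margin.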